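Start with the bonds in `CC[C:2]#[N+:8][CH-:9][C:7](C)=[C:1](C)[CH3:4]>>CC/[CH:2]=[N:8]/[CH:9]=[C:7](/C)[C:1](C)=[CH2:4]`: H4-C2 forms and H4-C4 breaks. As drawn, from left to right, this step is a [1,6] shift of hydrogen from a methyl group, cis to the dipole on the far carbon of the vinyl group, to the nitrile carbon of a C-vinyl nitrile ylide, giving a 2-azatriene. The hydrogen H4 sits on C4, a methyl carbon attached to C1, and it ends on C2, the carbon reached along the chain through C7, C9 and N8. Reading the drawn structures along that chain, C4-C1 rises to a double bond, C1-C7 drops to a single bond, C7-C9 rises to a double bond and N8-C2 drops from a triple to a double bond. The reactant is drawn with formal charges and the product is drawn neutral. That much the drawing settles, and it leaves three things open. How high is the saddle point between these two structures? Does that height stay put when the kind of energy changes? And does it stay put when another level of theory is applied to the same geometries? Any number for the height has to state its terms. What follows is electronic energy at ωB97M-V/def2-TZVP on geometries from B3LYP-D3(BJ)/def2-SVP in the gas phase, with each barrier counted from the reactant at its lowest located minimum, wherever nothing else is named.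

On those terms the calculation finds a barrier that comes to 14.8 kcal/mol in electronic energy above the reactant at its lowest located minimum at ωB97M-V/def2-TZVP//B3LYP-D3(BJ)/def2-SVP in the gas phase. What has to be added once the molecule vibrates? With zero-point energy the step shows a barrier that comes to 12.5 kcal/mol in electronic energy with zero-point energy above the reactant at its lowest located minimum at ωB97M-V/def2-TZVP//B3LYP-D3(BJ)/def2-SVP in the gas phase. The barrier, counted from the reactant at its lowest located minimum, falls by 2.3 kcal/mol when electronic energy with zero-point energy takes the place of electronic energy at B3LYP-D3(BJ)/def2-SVP in the gas phase. What does enthalpy make of it? In enthalpy the step shows a barrier that comes to 11.6 kcal/mol in enthalpy above the reactant at its lowest located minimum at ωB97M-V/def2-TZVP//B3LYP-D3(BJ)/def2-SVP in the gas phase. The barrier, counted from the reactant at its lowest located minimum, falls by 3.2 kcal/mol when enthalpy takes the place of electronic energy at B3LYP-D3(BJ)/def2-SVP in the gas phase. What remains once free energy is asked for? The step then has a barrier that comes to 14.3 kcal/mol in free energy (harmonic, 1 atm) above the reactant at its lowest located minimum at ωB97M-V/def2-TZVP//B3LYP-D3(BJ)/def2-SVP in the gas phase. The barrier, counted from the reactant at its lowest located minimum, moves by 0.5 kcal/mol when free energy (harmonic, 1 atm) takes the place of electronic energy at B3LYP-D3(BJ)/def2-SVP in the gas phase: the two values count as about the same.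

The soft vibrations need a closer look. The treatment of low modes after Grimme gives each vibration an entropy between that of a harmonic oscillator and that of a free rotor, the softer the vibration the closer to the rotor, while zero-point energy and enthalpy stay harmonic. Under that treatment the step has a barrier that comes to 13.7 kcal/mol in free energy (low modes after Grimme, 1 atm) above the reactant at its lowest located minimum at ωB97M-V/def2-TZVP//B3LYP-D3(BJ)/def2-SVP in the gas phase. The barrier, counted from the reactant at its lowest located minimum, falls by 1.1 kcal/mol when free energy (low modes after Grimme, 1 atm) takes the place of electronic energy at B3LYP-D3(BJ)/def2-SVP in the gas phase. What does the standard state do? The harmonic treatment now gives a barrier that comes to 14.3 kcal/mol in free energy (harmonic, 1 M) above the reactant at its lowest located minimum at ωB97M-V/def2-TZVP//B3LYP-D3(BJ)/def2-SVP in the gas phase. The treatment of low modes gives a barrier that comes to 13.7 kcal/mol in free energy (low modes after Grimme, 1 M) above the reactant at its lowest located minimum at ωB97M-V/def2-TZVP//B3LYP-D3(BJ)/def2-SVP in the gas phase.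

Now keep the geometries and change only the method behind the energy. The barrier in electronic energy above the reactant at its lowest located minimum in the gas phase, always with the saddle point and the minima on both sides as optimised at B3LYP-D3(BJ)/def2-SVP, comes to 12.2 kcal/mol at B3LYP-D3(BJ)/def2-SVP, 14.0 kcal/mol at B3LYP/6-31G(d), 12.5 kcal/mol at ωB97X-D/def2-SVP and 14.8 kcal/mol at ωB97M-V/def2-TZVP. What is the shift in each case? Set against B3LYP-D3(BJ)/def2-SVP, B3LYP/6-31G(d)//B3LYP-D3(BJ)/def2-SVP raises the barrier, counted from the reactant at its lowest located minimum, by 1.8 kcal/mol; both barriers are in electronic energy in the gas phase. Set against B3LYP-D3(BJ)/def2-SVP, ωB97X-D/def2-SVP//B3LYP-D3(BJ)/def2-SVP moves the barrier, counted from the reactant at its lowest located minimum, by 0.3 kcal/mol: the two values count as about the same; both barriers are in electronic energy in the gas phase.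

Where does the step lead? The step has a reaction energy of -26.3 kcal/mol in electronic energy between the minima at the two ends of the path at ωB97M-V/def2-TZVP//B3LYP-D3(BJ)/def2-SVP in the gas phase. The geometry's own level gives a reaction energy of -20.2 kcal/mol in electronic energy between the minima at the two ends of the path at B3LYP-D3(BJ)/def2-SVP in the gas phase.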